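`Cl[C:4](/[CH:5]=[CH:1]/CCC[CH:8]=[CH2:9])=[CH2:2]`

The open chain carries one chlorine atom, and it sits on C4. C4 is double-bonded to C2, a methylene end, and singly bonded to C5. C5 in turn is double-bonded to C1, so the four carbons C2, C4, C5 and C1 hold two double bonds joined by a single bond. C1 bears a chain of three methylene groups, and that chain runs to C8, which is double-bonded to C9, the second methylene end. Besides the chain, C1 and C8 each carry one hydrogen. The step as drawn is `Cl[C:4](/[CH:5]=[CH:1]/CCC[CH:8]=[CH2:9])=[CH2:2]>>Cl[C:4]1=[CH:5][C@@H:1]2CCC[C@@H:8]2[CH2:9][CH2:2]1`.

As drawn, from left to right, this step is an intramolecular Diels-Alder reaction.

Reading the two sides against each other, C1-C8 forms and C2-C9 forms. One new bond joins the two methylene ends, and the other joins the two carbons that bear the chain. C5-C4 rises to a double bond, while C1-C5, C4-C2 and C8-C9 each drop to a single bond. The product as drawn holds a six-membered ring fused to a five-membered ring. The three methylene groups of the chain lie in the five-membered ring. C4 keeps the chlorine atom, and its double bond now runs to C5.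

Unless the sentence names something else, read every energy as electronic energy at B3LYP-D3(BJ)/def2-SVP in the gas phase and every barrier as measured from the minimum at the reactant end of the path. Charges are IAO charges and bond orders are Wiberg bond orders in the IAO basis. On the path, with C1 and C8 and with C2 and C9 in view, the point at 24% of the stretch of the path in which the bonds change has an electronic energy at B3LYP-D3(BJ)/def2-SVP in the gas phase of 14.8 kcal/mol above the minimum at the reactant end of the path, with 2.53 Å for C1-C8 (bond order 0.12), 2.40 Å for C2-C9 (0.17).

Where does the transition state lie? The transition state is reached at 44% of the stretch of the path in which the bonds change.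

How high is the barrier at that saddle point? The calculation finds a barrier of 18.9 kcal/mol at B3LYP-D3(BJ)/def2-SVP in the gas phase, in electronic energy, above the minimum at the reactant end of the path. Beside it stands a barrier of 24.2 kcal/mol at ωB97M-V/def2-TZVP//B3LYP-D3(BJ)/def2-SVP in the gas phase, in electronic energy, above the minimum at the reactant end of the path.

How far have the bond changes come at the transition state? Judged by how far the bond changes have come at the transition state, 36% on average (under 40% early, over 60% late), the transition state is early; the per cent of the stretch says where it lies on the way, which is another measure. In the calculation, the path runs in one stage. At the transition state the two rings meet at C1-C8, and the ring fusion there is cis.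

Now look again at C1-C8 and C2-C9, the two bonds that close the six-membered ring: the point at 95% of the stretch of the path in which the bonds change has an electronic energy at B3LYP-D3(BJ)/def2-SVP in the gas phase of 21.0 kcal/mol below the minimum at the reactant end of the path, with 1.79 Å for C1-C8 (bond order 0.88), 1.61 Å for C2-C9 (0.97).

From the point at 95% of that stretch the energy has 18.4 kcal/mol yet to fall to the minimum at the product end of the path. The step has a -39.4 kcal/mol reaction energy at B3LYP-D3(BJ)/def2-SVP in the gas phase, in electronic energy, between the minima at the two ends of the path.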